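`CO[C:8]1(OC)[N:7]=[N:5][C:9](CC#N)(CC#N)[O:6]1`

I read the drawing before anything else. C8 carries two methoxy groups. C9 carries two cyanomethyl groups. O6 bridges these two carbons. N7 is double-bonded to N5, and each of them holds one of those carbons. That ring has five atoms. I write the step out: `CO[C:8]1(OC)[N:7]=[N:5][C:9](CC#N)(CC#N)[O:6]1>>CO[C:8](OC)=[O+:6][C-:9](CC#N)CC#N.[N:7]#[N:5]`. Two bonds break, C8-N7 and N5-C9. N7 and N5 leave as a molecule of their own, with a triple bond between them. O6 stays on both carbons. C8-O6 rises to a double bond, and the right side puts a formal plus charge on O6 and a formal minus charge on C9. As drawn, from left to right, this step is a loss of dinitrogen from a 2,5-dihydro-1,3,4-oxadiazole to a short-lived carbonyl ylide.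

The saddle point and the minima on both sides were optimised at B3LYP-D3(BJ)/def2-SVP. Every other level I use is a single point on those geometries. I have two questions. How high is the barrier at each level? And what does each level give for the reaction energy? The level is B3LYP-D3(BJ)/def2-SVP in the gas phase and the energies are given in electronic energy, unless something else is named; a barrier is counted from the reactant at its lowest located minimum.

I start at the geometry's own level, where the calculation finds a barrier in electronic energy above the reactant at its lowest located minimum at B3LYP-D3(BJ)/def2-SVP in the gas phase that comes to 26.3 kcal/mol. The two sides are separated by a 27.6 kcal/mol reaction energy in electronic energy between the separate, relaxed molecules of the two sides at B3LYP-D3(BJ)/def2-SVP in the gas phase.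

I commit to an order now: the two levels whose names stand closest to the geometry's own, then the two others. Here comes a barrier in electronic energy above the reactant at its lowest located minimum at B3LYP/def2-SVP//B3LYP-D3(BJ)/def2-SVP in the gas phase that comes to 25.0 kcal/mol. The two sides stand apart by a 22.8 kcal/mol reaction energy in electronic energy between the separate, relaxed molecules of the two sides at B3LYP/def2-SVP//B3LYP-D3(BJ)/def2-SVP in the gas phase. Going from B3LYP-D3(BJ)/def2-SVP to B3LYP/def2-SVP//B3LYP-D3(BJ)/def2-SVP, in electronic energy in the gas phase, lowers the barrier, counted from the reactant at its lowest located minimum, by 1.3 kcal/mol.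

On to the next name. The step now has a barrier in electronic energy above the reactant at its lowest located minimum at B3LYP-D3(BJ)/6-31G(d)//B3LYP-D3(BJ)/def2-SVP in the gas phase that comes to 27.6 kcal/mol. Its two sides show a 29.9 kcal/mol reaction energy in electronic energy between the separate, relaxed molecules of the two sides at B3LYP-D3(BJ)/6-31G(d)//B3LYP-D3(BJ)/def2-SVP in the gas phase. Going from B3LYP-D3(BJ)/def2-SVP to B3LYP-D3(BJ)/6-31G(d)//B3LYP-D3(BJ)/def2-SVP, in electronic energy in the gas phase, raises the barrier, counted from the reactant at its lowest located minimum, by 1.3 kcal/mol.

I move to the two others. The step has a barrier in electronic energy above the reactant at its lowest located minimum at PBE0-D3(BJ)/def2-TZVP//B3LYP-D3(BJ)/def2-SVP in the gas phase that comes to 32.8 kcal/mol. Between its two sides I read a 30.7 kcal/mol reaction energy in electronic energy between the separate, relaxed molecules of the two sides at PBE0-D3(BJ)/def2-TZVP//B3LYP-D3(BJ)/def2-SVP in the gas phase. Going from B3LYP-D3(BJ)/def2-SVP to PBE0-D3(BJ)/def2-TZVP//B3LYP-D3(BJ)/def2-SVP, in electronic energy in the gas phase, raises the barrier, counted from the reactant at its lowest located minimum, by 6.5 kcal/mol.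

One level remains. It assigns the step a barrier in electronic energy above the reactant at its lowest located minimum at ωB97X-D/6-311+G(d,p)//B3LYP-D3(BJ)/def2-SVP in the gas phase that comes to 34.2 kcal/mol. For the two sides I note a 28.9 kcal/mol reaction energy in electronic energy between the separate, relaxed molecules of the two sides at ωB97X-D/6-311+G(d,p)//B3LYP-D3(BJ)/def2-SVP in the gas phase. Going from B3LYP-D3(BJ)/def2-SVP to ωB97X-D/6-311+G(d,p)//B3LYP-D3(BJ)/def2-SVP, in electronic energy in the gas phase, raises the barrier, counted from the reactant at its lowest located minimum, by 7.9 kcal/mol.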